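What happens to each atom when this six-membered ring meets this alkene, and what sits at the carbons that react?

The groups on the reacting atoms can be read straight from the drawing: `C[c:10]1[n:8][n:5][cH:6][n:11][n:9]1.CC(=O)N[CH:4]=[CH2:2]>>CC(=O)N[C@@H:4]1[C@:10]2(C)[N:8]=[N:5][C@@H:6]([N:11]=[N:9]2)[CH2:2]1`. The step drawn here, read from left to right, is a Diels-Alder reaction of an azine with an alkene.

Two molecules stand on the left. The azine is a six-membered ring of four nitrogens and two carbons, C10 and C6, with the nitrogens in adjacent pairs, N8 next to N5 and N9 next to N11. C10 carries a methyl group and C6 a hydrogen. The alkene is an acetamide whose nitrogen bears a vinyl group: C4 holds that nitrogen and one hydrogen, and C2 is a methylene end. One molecule stands on the right, a bicyclic compound with C10 and C6 as its bridgeheads, linked by three bridges of two atoms each. Two bonds form: C10-C4 joins the methyl-bearing ring carbon to the nitrogen-bearing alkene carbon, and C6-C2 joins the other ring carbon to the methylene end. In the drawing, no bond is gone outright. C4-C2 drops to a single bond. N8-N5 rises to a double bond, and N9-N11 rises to a double bond. C10-N8, C10-N9, N5-C6 and N11-C6 each drop to a single bond.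

Reaction energies are differences between the separate, relaxed molecules of the two sides; only the level of the energy changes: the geometries are those of B3LYP-D3(BJ)/def2-SVP; all energies are electronic energies in the gas phase. For this step the calculation gives a reaction energy of -9.4 kcal/mol at B3LYP/def2-SVP and of -19.1 kcal/mol at B3LYP-D3(BJ)/def2-SVP: the reaction energy shifts by -9.7 kcal/mol. In this class, with 586 steps counted, shifts run from -12.3 kcal/mol to -8.6 kcal/mol in eight cases of ten, with a median of -10.4 kcal/mol; this step is among those counted and lies inside that span. As to a further step of the class, take 10.4 kcal/mol off its reaction energy at B3LYP/def2-SVP to estimate the one at B3LYP-D3(BJ)/def2-SVP, allowing 1.9 kcal/mol, that span's farthest reach from its median; such a margin covers the move from one level to the other and says nothing of the error left at the second. For this step the rule yields -9.4 kcal/mol less 10.4 kcal/mol, that is -19.8 kcal/mol; the calculation at B3LYP-D3(BJ)/def2-SVP has -19.1 kcal/mol, a gap of 0.7 kcal/mol, inside the margin.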